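`O=c1o[c:5](C(F)(F)F)[cH:6][cH:7][cH:2]1.OC[C:9]#[CH:1]`

The single change sits on C9: the alkyne `C#CCO` carries a hydroxymethyl group on that carbon, and the alkyne `C#C` carries hydrogen there. The ring partner `O=c1[cH:2][cH:7][cH:6][c:5](C(F)(F)F)o1` is the same in both reactions, with the trifluoromethyl group and the ring oxygen on C5, and the carbonyl carbon next to C2. The hydroxymethyl reaction as drawn is `O=c1o[c:5](C(F)(F)F)[cH:6][cH:7][cH:2]1.OC[C:9]#[CH:1]>>O=C1O[C@:5]2(C(F)(F)F)[CH:6]=[CH:7][C@H:2]1[C:9](CO)=[CH:1]2`.

Reading the drawing, two bonds form, C2-C9 and C5-C1. C2-C7 and C6-C5 drop to single bonds, and C7-C6 rises to a double bond. The triple bond C9-C1 becomes a double bond in the bridged product. The group therefore stands directly on an atom that gains a bond, and the hydrogen it replaces stands on that same atom.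

What does this one change do to the barrier? Unless something else is named, barriers are counted from the separated molecules and given in electronic energy, in the gas phase, at ωB97M-V/def2-TZVP//B3LYP-D3(BJ)/def2-SVP. In the calculation, from the hydrogen member to the hydroxymethyl member the barrier in electronic energy above the separated molecules at ωB97M-V/def2-TZVP//B3LYP-D3(BJ)/def2-SVP in the gas phase goes down by 1.7 kcal/mol, from 21.7 kcal/mol to 20.0 kcal/mol.

What differs at the transition states? By bond order is meant the Wiberg bond order in the IAO basis, by charge the IAO charge, at B3LYP-D3(BJ)/def2-SVP. What of C2-C9, the new bond at the carbon that carries the group? In the optimised structures, C2-C9 at the transition state of the hydroxymethyl member, 2.34 Å, is longer than that bond at the transition state of the hydrogen member, 2.27 Å.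

And what of C5-C1, the new bond at the other alkyne carbon? For this bond, C5-C1 at the transition state of the hydrogen member, 2.20 Å, is longer than that bond at the transition state of the hydroxymethyl member, 2.14 Å.

How do the two new bonds stand against each other inside each member? Within the hydrogen member, C2-C9 at the transition state of the hydrogen member, 2.27 Å, is longer than C5-C1, 2.20 Å, and at the transition state of the hydrogen member, C5-C1 and C2-C9 are about equally far along. Within the hydroxymethyl member, C2-C9 at the transition state of the hydroxymethyl member, 2.34 Å, is longer than C5-C1, 2.14 Å.

Where do the two saddle points stand on the path? The transition state is early in both members.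

What charge do the alkyne carbons carry there? On the carbon with the group, the charge on C9 at the transition state of the hydroxymethyl member, -0.02 e, is more positive than that at the transition state of the hydrogen member, -0.17 e. On its neighbour, the charge on C1 at the transition state of the hydroxymethyl member, -0.22 e, is more negative than that at the transition state of the hydrogen member, -0.19 e. On the ring side, the two members are about the same in the charge on C2 and the charge on C5, all at the transition state.

Where does each step end? By the calculation, the reaction energy in electronic energy between the separate, relaxed molecules of the two sides at ωB97M-V/def2-TZVP//B3LYP-D3(BJ)/def2-SVP in the gas phase for the hydroxymethyl member, -43.9 kcal/mol, is lower than that for the hydrogen member, -42.3 kcal/mol.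

The geometries come with barriers of their own method. For comparison, the barrier in electronic energy above the separated molecules at B3LYP-D3(BJ)/def2-SVP in the gas phase for the hydrogen member, 17.8 kcal/mol, is higher than that for the hydroxymethyl member, 15.8 kcal/mol.

Which C2-C9 distance at the transition state goes with which barrier in this pair?

In this pair the lower barrier in electronic energy above the separated molecules at ωB97M-V/def2-TZVP//B3LYP-D3(BJ)/def2-SVP in the gas phase goes with the longer C2-C9 distance at the transition state.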